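`COC(=O)[N:5]=[N+:9]=[N-:8].COC(=O)O[CH:4]=[C:2](C)C`

Five atoms form the ring in which the bonds of this step change: N5, N9 and N8 from the azide, C4 and C2 from the alkene. The reaction as drawn is `COC(=O)[N:5]=[N+:9]=[N-:8].COC(=O)O[CH:4]=[C:2](C)C>>COC(=O)O[C@@H:4]1[N:5](C(=O)OC)[N:9]=[N:8][C:2]1(C)C`. As drawn, from left to right, this step is a 1,3-dipolar cycloaddition of an azide to an alkene.

In the azide, the three nitrogen atoms stand in a chain. N5 carries the methoxycarbonyl group, N9 bears a formal positive charge, and N8, at the open end of the chain, bears a formal negative charge. In the alkene, C4 carries one hydrogen and the oxygen of the carbonate group, and C2 carries two methyl groups. A double bond joins C4 and C2 as drawn.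

Two new bonds form, N5-C4 and N8-C2. C4-C2 drops to a single bond, and N5-N9 drops to a single bond. The drawn product holds one five-membered ring and has no formal charges. Around that ring, C4 keeps its hydrogen and its carbonate oxygen and is drawn as a stereocentre, N5 keeps the methoxycarbonyl group, and C2 keeps both methyl groups. N9 and N8 link N5 to C2.

The drawings leave open how high the step climbs, where its transition state lies and how far the forming bonds have come there. For the energies that come, unless something else is named, barriers are counted from the complex of the two partners and given in electronic energy, in the gas phase, at B3LYP-D3(BJ)/def2-SVP. For the changes in bonding, the bond orders are of Wiberg's kind, in the IAO basis and the charges are IAO charges.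

The atoms to watch along the path are N5 with C4 and N8 with C2. In the calculation, at 1% of the stretch of the path in which the bonds change, the electronic energy at B3LYP-D3(BJ)/def2-SVP in the gas phase is 15.9 kcal/mol above the complex of the two partners, with N5-C4 at 2.51 Å (bond order 0.05), N8-C2 at 2.58 Å (0.05).

Where on the path does the transition state lie? 38% of the stretch of the path in which the bonds change lies before the transition state.

How high does it stand? The computed step faces a 24.2 kcal/mol barrier at B3LYP-D3(BJ)/def2-SVP in the gas phase, in electronic energy, above the complex of the two partners. Beside it stands a 29.0 kcal/mol barrier at ωB97M-V/def2-TZVP//B3LYP-D3(BJ)/def2-SVP in the gas phase, in electronic energy, above the complex of the two partners.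

How far have the two forming bonds come at the transition state? Early or late is judged here by the bond orders: on average the two forming bonds have come 33% of their way at the transition state (early under 40%, late over 60%), which makes it early; the place on the way, in per cent of the stretch, is a second measure. Along the path the bonds change in one stage.

The same atoms, N5 with C4 and N8 with C2, are the ones to read again. On the computed path, at 96% of the stretch of the path in which the bonds change, the electronic energy at B3LYP-D3(BJ)/def2-SVP in the gas phase is 7.1 kcal/mol below the complex of the two partners, with N5-C4 at 1.62 Å (bond order 0.86), N8-C2 at 1.52 Å (0.93). At 96% of that stretch the path is not yet at its end: the energy there lies 13.3 kcal/mol above the minimum at the product end of the path. The calculation finds a reaction energy of -20.4 kcal/mol at B3LYP-D3(BJ)/def2-SVP in the gas phase, in electronic energy, between the minima at the two ends of the path.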